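`Fc1c(F)c(F)c([C:2]#[N+:7][S-:8])c(F)c1F.C[C:1]#[C:5]CO`

The question is what happens to the barrier and the transition state when the group on C5 of the alkyne is hydroxymethyl, as in `C[C:1]#[C:5]CO`, or bromo, as in `CC#CBr`, in the addition to the nitrile sulfide `Fc1c(F)c(F)c([C:2]#[N+:7][S-:8])c(F)c1F`.

The dipole carries a pentafluorophenyl ring on its carbon C2, and the chain runs from C2 through N7 to the sulfur S8. Both alkynes carry a methyl group on C1. In the hydroxymethyl member C5 holds a saturated carbon bearing the hydroxyl group, and in the bromo member C5 holds the bromine itself. C2-C1 and S8-C5 form in both members. The varied group therefore sits directly on an atom that gains a bond, and next to C1, the alkyne carbon that bonds to C2. Each product, `Cc1c(-c2c(F)c(F)c(F)c(F)c2F)nsc1CO` and `Cc1c(-c2c(F)c(F)c(F)c(F)c2F)nsc1Br`, holds a five-membered ring.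

The forecaster reasoned that the pentafluorophenyl ring would drain the nitrile carbon and leave the alkyne as the electron source. The forecaster argued that a soft, polarizable bromine on C5 would pair well with the soft sulfur S8. It reasoned that a bromoalkyne should bend away from linearity at a reduced cost. The forecaster judged that hydroxymethyl would offer C5 neither advantage. The forecaster expected the bromo member to have the lower barrier, and it judged that the gap would have a definite size.

Unless something else is named, an energy here is an electronic energy at ωB97M-V/def2-TZVP on geometries from B3LYP-D3(BJ)/def2-SVP in the gas phase, and a barrier is counted from the separated molecules. The blind forecast that the bromo member would have the lower barrier does not hold: the barrier in electronic energy above the separated molecules at ωB97M-V/def2-TZVP//B3LYP-D3(BJ)/def2-SVP in the gas phase for the hydroxymethyl member, 10.6 kcal/mol, is lower than that for the bromo member, 13.5 kcal/mol. As for the size of the gap, the blind forecast of 1.5 kcal/mol for the gap by which the bromo member would lie below the other, both barriers taken in electronic energy above the separated molecules at ωB97M-V/def2-TZVP//B3LYP-D3(BJ)/def2-SVP in the gas phase, came out 4.4 kcal/mol too large. In the calculation, the barrier in electronic energy above the separated molecules at ωB97M-V/def2-TZVP//B3LYP-D3(BJ)/def2-SVP in the gas phase of the hydroxymethyl member lies 2.9 kcal/mol below that of the bromo member.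

Now the transition states. The charges are IAO charges and the bond orders are of Wiberg's kind, in the IAO basis, at B3LYP-D3(BJ)/def2-SVP. The varied group stands on C5, and the forming bond at that atom is S8-C5. Its partner at the other end of the dipole is C2-C1. S8-C5 and C2-C1 are about equally far along at the transition state of the hydroxymethyl member. S8-C5 and C2-C1 are about equally far along at the transition state of the bromo member. The transition state is early in both members. The two members are about the same in the share of its change in bond order that C2-C1 has made, the share of its change in bond order that S8-C5 has made, the charge on C2, the charge on S8 and the charge on C1, all at the transition state.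

The atom that carries the varied group remains to be examined: the charge on C5 at the transition state of the hydroxymethyl member, -0.09 e, is more positive than that at the transition state of the bromo member, -0.20 e.

For the end of the step, the reaction energy in electronic energy between the separate, relaxed molecules of the two sides at ωB97M-V/def2-TZVP//B3LYP-D3(BJ)/def2-SVP in the gas phase for the bromo member, -91.5 kcal/mol, is lower than that for the hydroxymethyl member, -88.2 kcal/mol.

With the energies taken from the geometry calculation itself, the barrier in electronic energy above the separated molecules at B3LYP-D3(BJ)/def2-SVP in the gas phase for the hydroxymethyl member, 6.3 kcal/mol, is lower than that for the bromo member, 10.1 kcal/mol.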